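I begin with what the forecaster saw: `s1c(C(C)C)[c:8]([Cl:3])n(/c1=N/S(=O)(c1c(ccc(c1)Cl)C#N)=O)C.c1[c:9](cccc1)[O-:7]>>c1cccc[c:9]1[O:7][c:8]1n(C)/c(=N/S(c2cc(Cl)ccc2C#N)(=O)=O)sc1C(C)C.[Cl-:3]`. The forecaster thought the exocyclic sulfonyl imine would pull electron density out of the ring. It reasoned that C8 would be moderately electrophilic.

As drawn, the step is an attack of an anion at an aromatic carbon that bears a halogen.

I read the drawing now. The ring has five atoms: sulfur, nitrogen and three carbons. C8 stands between the methylated nitrogen and the carbon that bears the isopropyl group. O7 of the phenoxide bonds to C8, so C8-O7 forms. Chloride leaves, so C8-Cl3 breaks.

Back to the forecaster. The forecaster judged the activation imperfect. It reasoned that addition at C8 would push charge onto the carbon with the isopropyl group. It thought that charge could not flow directly into the sulfonyl imine. The forecaster expected the sulfonyl and cyano groups on the distant aryl ring to lower the electron density overall and to leave the new charge unstabilised locally. It expected no deep intermediate. The forecaster pictured a transition state with the carbon-oxygen bond largely formed and the carbon-chlorine bond noticeably stretched. It argued that a soft, stabilised phenoxide would make the step fairly late in bond formation. It thought chloride would be a decent leaving group. It reasoned that charge would have to move from a well-delocalised phenoxide onto a small ion in the gas phase. The forecaster expected the anion to be bound well through polarised sites, and it argued that this would raise the barrier.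

I turn to the calculation now.

The neural network potential OrbMol v2 supplied the energies and structures.

The measure is gas-phase free energy (low modes treated after Grimme, at 298 K and 1 atm), from the partners' complex.

I commit to the height of the step. The computation gives a barrier of 15.8 kcal/mol. The blind guess of 23.0 kcal/mol for the barrier lies 7.2 kcal/mol over the calculated value. Just one starting conformer and arrangement of the partners was followed.

The energy of the whole step comes next. I note a reaction energy of -14.4 kcal/mol, from start to end of the path, with the products together as one complex.

Bonds now. GFN2-xTB gave the Wiberg bond orders and the charges. I read a bond order of 0.55 for C8-O7 at the transition state and a bond order of 0.81 for C8-Cl3. At O7 I also read a bond order of 1.14 for C9-O7.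

Now the partners. The phenoxide has given up electron density at the transition state. The substrate has taken up electron density at the saddle point.

Lengths remain. I begin with the new bond. I set C8-O7 measuring 1.36 Å at the path's product end beside C8-O7 of length 1.72 Å at the saddle point. The forecast of 1.82 Å for C8-O7 is 0.10 Å longer than the calculated value.

The bond to chlorine is my final question. I write down C8-Cl3 measuring 1.71 Å at the start of the path and C8-Cl3 measuring 1.85 Å in the transition structure. The forecast of 2.15 Å for C8-Cl3 is 0.30 Å longer than the calculated value. The potential aims to copy ωB97M-V in def2-TZVPD. The energy of the saddle point was lowered by three tenths of a kcal/mol, to agree with DFT on steps of this kind.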